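The question is how high the barrier of the step `Cl[C:4]([CH:1]=[C:3]=[O:9])=[O:6].N#Cc1cccc([CH:7]=[O:8])c1>>N#Cc1cccc([C@H:7]2[O:6][C:4](Cl)=[CH:1][C:3](=[O:9])[O:8]2)c1` is and what its transition state looks like.

The forecaster could see the structures, the bonds that change, the level, the medium and what was asked, and it could see no number of the calculation. The structures themselves come first. As drawn, from left to right, this step is a [4+2] cycloaddition of an alpha-oxoketene with a carbonyl compound to a 1,3-dioxin-4-one. Partner A is `[O:9]=[C:3]=[CH:1][C:4](=[O:6])Cl`, which bears C1, C3, C4, O6 and O9, and partner B is `N#Cc1cccc([CH:7]=[O:8])c1`, which bears C7 and O8.

In partner A, C4 carries the chlorine and is double-bonded to O6, C1 carries the one hydrogen of the chain, and C3 is the ketene carbon, double-bonded to C1 and to O9. In partner B, C7 is the aldehyde carbon, double-bonded to O8, and it stands on a benzene ring that bears a cyano group. Two bonds form, O6-C7 and C3-O8. The drawn product holds a six-membered ring with two ring oxygens. O6 ends up bonded to C4 and C7, and O8 to C7 and C3, so C7 sits between the two ring oxygens. The chlorine stays on C4, and C3 keeps O9 as a carbonyl oxygen.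

The forecaster pictured a four-atom unit from O6 through C4 and C1 to C3, which would add across C7 and O8. The forecaster reasoned that C3 would be strongly electrophilic. It thought that the chlorine on C4 and the acyl group would make the ketene still more electron poor. The forecaster concluded that O8 should attack C3 well ahead of the second bond. At the transition state C3-O8 should be substantially developed, while O6-C7 should stay long and weak. The forecaster argued that the cyano group should raise the barrier by weakening the donating power of O8; the reactive, preorganized ketene should keep the barrier down. The forecaster reasoned that one bond advanced and one hardly begun would place the overall progress near the middle of the path, and it concluded that the transition state would be central.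

Now the height of the step. Barriers are counted from the complex of the two partners; unless something else is named they are given in free energy (harmonic, 1 atm), in the gas phase, at ωB97M-V/def2-TZVP//B3LYP-D3(BJ)/def2-SVP. The calculation gives a barrier in free energy (harmonic, 1 atm) above the complex of the two partners at ωB97M-V/def2-TZVP//B3LYP-D3(BJ)/def2-SVP in the gas phase that comes to 14.4 kcal/mol. The blind forecast of 14.0 kcal/mol for the barrier in free energy (harmonic, 1 atm) above the complex of the two partners at ωB97M-V/def2-TZVP//B3LYP-D3(BJ)/def2-SVP in the gas phase came out 0.4 kcal/mol too low, which counts as a hit. Between the ends of the path lies a reaction energy in free energy (harmonic, 1 atm) between the minima at the two ends of the path at ωB97M-V/def2-TZVP//B3LYP-D3(BJ)/def2-SVP in the gas phase that comes to -5.4 kcal/mol.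

Next comes the geometry of the saddle point, which carries a single imaginary frequency of 191i cm-1. C3-O8 makes up 68% of the stretching of the two forming bonds in the imaginary mode, and O6-C7 makes up 32% of the stretching of the two forming bonds in the imaginary mode. The optimised structure has C3-O8 at 1.77 Å at the transition state. The forecast of 1.75 Å for C3-O8 came out 0.02 Å too short, which counts as a hit. The other new bond appears in the computed structure as O6-C7 at 2.19 Å. The forecast of 2.35 Å for O6-C7 came out 0.16 Å too long. For comparison, the path ends with C3-O8 at 1.39 Å at the product end of the path and O6-C7 at 1.44 Å.

Bond orders give a second measure of the same point. Charges are IAO charges and bond orders are Wiberg bond orders in the IAO basis, at B3LYP-D3(BJ)/def2-SVP. The two new bonds show a C3-O8 bond order of 0.44 at the transition state and an O6-C7 bond order of 0.16. Three bonds drawn double in the partners, O6-C4, C1-C3 and C7-O8, are single in the product. In the calculation they stand at an O6-C4 bond order of 1.64 at the transition state, a C1-C3 bond order of 1.36 and a C7-O8 bond order of 1.56. C4-C1 is single in partner A and double in the product. The same structure has a C4-C1 bond order of 1.27 at the transition state and an O9-C3 bond order of 1.96.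

How far have the two new bonds come? C3-O8 has covered 45% of the way to its product bond order, and O6-C7 has covered 18% of the way to its product bond order. On average the two forming bonds stand at 32% of their change in bond order.

Electrons also pass between the partners. Partner B has given up 0.22 e of charge at the transition state, and partner A has taken up 0.22 e of charge at the transition state. The frontier orbitals of the separate partners are the HOMO of partner A at -7.9 eV at B3LYP-D3(BJ)/def2-SVP and the LUMO of partner A at -2.4 eV at B3LYP-D3(BJ)/def2-SVP, and then the HOMO of partner B at -7.6 eV at B3LYP-D3(BJ)/def2-SVP and the LUMO of partner B at -2.6 eV at B3LYP-D3(BJ)/def2-SVP. The gap from the HOMO of partner A to the LUMO of partner B at B3LYP-D3(BJ)/def2-SVP, 5.3 eV, and the gap from the HOMO of partner B to the LUMO of partner A at B3LYP-D3(BJ)/def2-SVP, 5.2 eV, are about the same.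

What remains is the place of the transition state on the path. The blind forecast that the transition state would be central does not hold: this is an early transition state.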